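Student: If a paper quotes a barrier for this ring opening, how much does that number depend on the level named beside it?

Let us begin with the bonds. In `N#CC/C=[C:8]1\[CH2:4][C:1](=O)[O:6]1` the atoms C1, C4, C8 and O6 make up a four-membered ring. To reach `N#CCC=[C:8]=[CH2:4]` and `O=[C:1]=[O:6]`, C4-C1 breaks and O6-C8 breaks. The two remaining ring bonds stay: C4-C8 rises to a double bond, and C1-O6 rises to a double bond. One fragment keeps the cyano group and the chain, with C8 now doubly bonded on both sides. The other fragment is the small triatomic molecule built around C1.

One ring becomes two molecules in one step, and the whole change reads `N#CC/C=[C:8]1\[CH2:4][C:1](=O)[O:6]1>>N#CCC=[C:8]=[CH2:4].O=[C:1]=[O:6]`. What stays open from the drawing? How high is the saddle point above the ring? Where do the two separate products lie against the reactant? And how does each answer depend on the level that is asked?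

A convention is needed now: energies are given in electronic energy at B3LYP-D3(BJ)/def2-SVP in the gas phase, unless something else is named, and a barrier is counted from the reactant at its lowest located minimum. The saddle point and the minima on both sides were optimised at B3LYP-D3(BJ)/def2-SVP, and every other level named below is a single point on those geometries.

At the geometry's own level the calculation finds a barrier of 50.8 kcal/mol in electronic energy above the reactant at its lowest located minimum at B3LYP-D3(BJ)/def2-SVP in the gas phase. For the two sides of the equation it comes with a 1.5 kcal/mol reaction energy in electronic energy between the separate, relaxed molecules of the two sides at B3LYP-D3(BJ)/def2-SVP in the gas phase.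

What does the dispersion term contribute here? As computed, at B3LYP-D3(BJ)/def2-SVP, in electronic energy, the D3(BJ) dispersion term moves the barrier, counted from the reactant at its lowest located minimum, by 0.1 kcal/mol, which counts as about the same. With that term left out, the result is a barrier of 51.0 kcal/mol in electronic energy above the reactant at its lowest located minimum at B3LYP/def2-SVP//B3LYP-D3(BJ)/def2-SVP in the gas phase, beside a -2.4 kcal/mol reaction energy in electronic energy between the separate, relaxed molecules of the two sides at B3LYP/def2-SVP//B3LYP-D3(BJ)/def2-SVP in the gas phase.

Next, the other basis set with the same plain functional. Here, set against B3LYP-D3(BJ)/def2-SVP, B3LYP/6-31G(d)//B3LYP-D3(BJ)/def2-SVP lowers the barrier, counted from the reactant at its lowest located minimum, by 1.1 kcal/mol, both in electronic energy in the gas phase. On the same geometries this comes out as a barrier of 49.8 kcal/mol in electronic energy above the reactant at its lowest located minimum at B3LYP/6-31G(d)//B3LYP-D3(BJ)/def2-SVP in the gas phase, and with it a -0.9 kcal/mol reaction energy in electronic energy between the separate, relaxed molecules of the two sides at B3LYP/6-31G(d)//B3LYP-D3(BJ)/def2-SVP in the gas phase.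

Now the three remaining levels, one name at a time. For the next one, set against B3LYP-D3(BJ)/def2-SVP, M06-2X/6-311+G(d,p)//B3LYP-D3(BJ)/def2-SVP raises the barrier, counted from the reactant at its lowest located minimum, by 4.1 kcal/mol, both in electronic energy in the gas phase. Its value is a barrier of 54.9 kcal/mol in electronic energy above the reactant at its lowest located minimum at M06-2X/6-311+G(d,p)//B3LYP-D3(BJ)/def2-SVP in the gas phase, and the products stand at a 0.1 kcal/mol reaction energy in electronic energy between the separate, relaxed molecules of the two sides at M06-2X/6-311+G(d,p)//B3LYP-D3(BJ)/def2-SVP in the gas phase.

Then come the last two levels. For one of them, set against B3LYP-D3(BJ)/def2-SVP, ωB97X-D/def2-TZVP//B3LYP-D3(BJ)/def2-SVP raises the barrier, counted from the reactant at its lowest located minimum, by 3.6 kcal/mol, both in electronic energy in the gas phase. It pairs a barrier of 54.5 kcal/mol in electronic energy above the reactant at its lowest located minimum at ωB97X-D/def2-TZVP//B3LYP-D3(BJ)/def2-SVP in the gas phase with a 0.4 kcal/mol reaction energy in electronic energy between the separate, relaxed molecules of the two sides at ωB97X-D/def2-TZVP//B3LYP-D3(BJ)/def2-SVP in the gas phase.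

For the other, set against B3LYP-D3(BJ)/def2-SVP, ωB97M-V/def2-TZVP//B3LYP-D3(BJ)/def2-SVP raises the barrier, counted from the reactant at its lowest located minimum, by 3.5 kcal/mol, both in electronic energy in the gas phase. On those geometries the student finds a barrier of 54.3 kcal/mol in electronic energy above the reactant at its lowest located minimum at ωB97M-V/def2-TZVP//B3LYP-D3(BJ)/def2-SVP in the gas phase, along with a 1.7 kcal/mol reaction energy in electronic energy between the separate, relaxed molecules of the two sides at ωB97M-V/def2-TZVP//B3LYP-D3(BJ)/def2-SVP in the gas phase.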